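Which groups sit on or next to the reacting atoms of `CO[C:5](C)=[C:4]=O.FC[CH:2]=[O:8]>>CO[C@:5]1(C)[C:4](=O)[O:8][C@@H:2]1CF`?

As drawn, from left to right, this step is a [2+2] cycloaddition of a ketene with a carbonyl compound to a beta-lactone.

The ketene is `CO[C:5](C)=[C:4]=O`. Its cumulated double bonds run from C5 through C4 to an oxygen that carries no label. C5 bears two groups: a methoxy group, bound through its oxygen, and a methyl group. C4 bears no group at all, just its two double bonds, one to C5 and one to that oxygen.

What does the other molecule bring? It is fluoroacetaldehyde, `[O:8]=[CH:2]CF`. Its carbonyl carbon C2 is double-bonded to O8 and bears one hydrogen and a fluoromethyl group. The fluorine stands on the carbon next to C2, outside the set of reacting atoms.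

Which bonds change? Two bonds form, both between the two molecules. C5-C2 joins the ketene carbon that carries the methoxy and methyl groups to the carbonyl carbon. C4-O8 joins the central ketene carbon to the carbonyl oxygen. C5-C4 drops to a single bond, and C2-O8 drops to a single bond. The unlabelled oxygen on C4 keeps its double bond on both sides of the arrow.

What is new in the product, `CO[C@:5]1(C)[C:4](=O)[O:8][C@@H:2]1CF`? A four-membered ring of C5, C4, O8 and C2 has appeared, with O8 as its one ring oxygen and C4 as a ring carbonyl carbon. C5 and C2 are now stereocentres, each drawn with a defined configuration: C5 holds the methoxy and methyl groups, and C2 holds the hydrogen and the fluoromethyl group.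

The geometries come from B3LYP-D3(BJ)/def2-SVP; the barriers, electronic energies in the gas phase, count from the separated molecules.

+5.1 kcal/mol: by so much this step's barrier moves from B3LYP-D3(BJ)/def2-SVP, 13.1 kcal/mol, to B3LYP-D3(BJ)/def2-TZVP, 18.2 kcal/mol.

Over 357 steps of the class, computed alike, that change has a median of +3.0 kcal/mol; its middle eight tenths run from +2.2 kcal/mol to +4.1 kcal/mol: this step lies over the upper end of that span.

The barrier at B3LYP-D3(BJ)/def2-SVP with the class's median added came within 1.1 kcal/mol of the barrier at B3LYP-D3(BJ)/def2-TZVP in eight of ten or more of these steps: allow for as much on a next step of the class.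

On this step itself 13.1 kcal/mol with the median added gives 16.1 kcal/mol, 2.1 kcal/mol from the 18.2 kcal/mol at B3LYP-D3(BJ)/def2-TZVP: outside that allowance.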